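The forecaster had before it only the drawn structures, the list of bonds that change, and the level and medium of the calculation that was to follow. No computed energy, length or bond order was available to it. The reactant `[H]/N=C(/N)CCC(C)=O` carries an amidine group at one end of a short carbon chain and a methyl ketone at the other. The products are the cyclopropanol `CC1(O)CC1` and the carbodiimide `N=C=N`. In the labelled form the step is `[H]/N=[C:5](/[NH2:1])[CH2:3]C[C:6](C)=[O:9]>>C[C:6]1([OH:9])C[CH2:3]1.N=[C:5]=[NH:1]`. Reading the drawing, H1 leaves N1 and ends on O9, and the methylene carbon C3 is released from C5 and becomes attached to C6. The product ring, as drawn, has three members.

The forecaster reasoned that the barrier should be large. It argued that the carbon-carbon bond at C3 and C5 would have to be given up with no stabilising group at either end, and it expected the emerging cumulene on C5 to offer only limited compensation. It thought that closing a three-membered ring would add to the cost. It also thought that C6 would have to pyramidalise while its carbonyl bond was only partly converted. The hydrogen transfer was thought to be favourable in itself, but the forecaster judged that it could not pay for the rearrangement of the carbon skeleton. The forecaster assumed that the products would lie above the open-chain reactant, and it inferred that this should push the transition state toward the product side. For the two carbon-carbon distances it expected the breaking bond to be considerably stretched yet still partly bonded, and it expected the forming bond to be made to a like or somewhat lesser extent.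

The geometry of the saddle point comes before any energy. In the optimised structure the reacting atoms form a ring of six atoms, and the vibrational analysis yields a single imaginary frequency of 543i cm-1. The bond that closes the small ring is the natural place to begin: the calculation finds C3-C6 at 2.07 Å at the transition state, against C3-C6 at 1.51 Å at the product end of the path. For this distance, the blind forecast of 2.20 Å for C3-C6 at the transition state was 0.13 Å too long, which counts as a hit. Its counterpart is the bond between the methylene carbon and the amidine carbon, which starts with C3-C5 at 1.52 Å at the reactant end of the path and has C3-C5 at 2.31 Å at the transition state. The forecast of 2.15 Å for C3-C5 was 0.16 Å too short. The motion along the reaction coordinate can be asked about as well: of the stretching of the four forming and breaking bonds in the imaginary mode, C3-C5 makes up 64%.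

How much each bond has changed requires a definition: by bond order is meant the Wiberg bond order in the IAO basis, by charge the IAO charge, at B3LYP-D3(BJ)/def2-SVP. On that scale, C3-C6 has made 46% of its change in bond order at the transition state, and C3-C5 has made 73% of its change in bond order. For the two bonds to the hydrogen, N1-H1 has made 85% of its change in bond order, and O9-H1 has made 83% of its change in bond order. As an overall figure, the four forming and breaking bonds have made 72% of their change in bond order on average. Concerning the position of the saddle point on the path, the blind forecast that the transition state would be late holds: this is a late transition state.

The energies remain. As a convention, energies are given in electronic energy at ωB97M-V/def2-TZVP//B3LYP-D3(BJ)/def2-SVP in the gas phase, unless something else is named, and a barrier is counted from the minimum at the reactant end of the path. The two end points of the path are separated by a reaction energy in electronic energy between the minima at the two ends of the path at ωB97M-V/def2-TZVP//B3LYP-D3(BJ)/def2-SVP in the gas phase that comes to 42.9 kcal/mol. The climb to the saddle point comes out as a barrier of 92.1 kcal/mol in electronic energy above the minimum at the reactant end of the path at ωB97M-V/def2-TZVP//B3LYP-D3(BJ)/def2-SVP in the gas phase. Set against that value, the blind forecast of 58.0 kcal/mol for the barrier in electronic energy above the minimum at the reactant end of the path at ωB97M-V/def2-TZVP//B3LYP-D3(BJ)/def2-SVP in the gas phase was 34.1 kcal/mol too low.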